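`Cl[C:2]([CH:7]=[C:5]=[O:3])=[O:10].C[Si](C)(C)[C:6]#[CH:8]>>C[Si](C)(C)[c:6]1[c:5](=[O:3])[cH:7][c:2](Cl)[o:10][cH:8]1`

`Cl[C:2]([CH:7]=[C:5]=[O:3])=[O:10].Cl[C:6]#[CH:8]>>Cl[c:2]1[cH:7][c:5](=[O:3])[c:6](Cl)[cH:8][o:10]1`

The pair shown is made of two reactions of a single class: from left to right as drawn, a [4+2] cycloaddition of an alpha-oxoketene with an alkyne to a 4H-pyran-4-one each time.

The trimethylsilyl group on C6 of the trimethylsilyl member is a chlorine atom on C6 of the chloro member, and this is the single change between the two reactions. The left-hand side of each holds two molecules. One is the alpha-oxoketene, in which C2 bears chlorine and the carbonyl oxygen O10 and is joined through C7 to the ketene carbon C5 with its oxygen O3. The other is a terminal alkyne, in which C6 is triply bonded to C8, and C8 bears hydrogen. The right-hand side of each holds one molecule, with a six-membered ring of five carbons and one oxygen. That side has two bonds which the left-hand side lacks: O10-C8 and C5-C6, and these close the ring. No connection between two atoms is gone. O10-C2 drops to a single bond, C7-C5 drops to a single bond, and C2-C7 rises to a double bond. C8-C6 is triple on the left-hand side and double on the right-hand side. The changed group sits on C6 on each side, directly on an atom whose bonds change: on an alkyne carbon at the left, and at the right on a ring carbon bonded to both C5 and C8.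

What is compared throughout is the reaction energy at B3LYP-D3(BJ)/def2-SVP in the gas phase; a difference of 1.0 kcal/mol or less is too close to call; above that, the lower reaction energy is the more negative or less positive one; right-hand side less left-hand side, taken between the separate, relaxed molecules of the two sides: that is either member's reaction energy; neither kind of energy has structures of its own: structures and harmonic frequencies are those of B3LYP-D3(BJ)/def2-SVP; free energy is meant at 298.15 K, with each molecule as an ideal gas at 1 atm; both reactions join two molecules into one; the entropy lost with the free motion of two molecules enters only the free energy, with a plus sign.

The trimethylsilyl member has a reaction energy of -48.2 kcal/mol in electronic energy, the chloro member one of -53.7 kcal/mol; the chloro member's reaction energy is the lower of the two, by 5.5 kcal/mol.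

In free energy the trimethylsilyl member shows a reaction energy of -29.4 kcal/mol, the chloro member one of -36.3 kcal/mol; the two differ by 6.9 kcal/mol, with the chloro member the lower.

The difference, the chloro member's reaction energy less the trimethylsilyl member's, is itself a reaction energy: that of a formal exchange, the chloro member's reaction run forwards and the trimethylsilyl member's run backwards.

The step from electronic energy to free energy changes the reaction energy of the trimethylsilyl member by +18.8 kcal/mol and that of the chloro member by +17.4 kcal/mol; the difference was -5.5 kcal/mol and becomes -6.9 kcal/mol: a change of 1.4 kcal/mol.

The count for this class covers 333 pairs built from 229 reactions: the median shift of a reaction energy is 18.8 kcal/mol in size, the median change of a difference 0.5 kcal/mol; eight in ten differences change by 1.1 kcal/mol or less; ranking is possible in electronic energy for 217 pairs: in free energy the ranking comes out the same in 201, opposite in none, too close to call in 16; this pair was itself counted.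

Given a further pair from this class, the difference in free energy can be put equal to the one in electronic energy, a rule that is off by 1.1 kcal/mol or less eight times out of ten; of the 217 ranked pairs the ranking survives in 201; for a single reaction energy the median shift is 18.8 kcal/mol, two times the difference's 0.5 kcal/mol or more; what is measured is the change of the kind of energy, not the error of the harmonic treatment.

This pair's own difference changes by 1.4 kcal/mol between the two settings, outside the rule's 1.1 kcal/mol; the chloro member stays the lower member, in electronic energy and in free energy.

How often such an estimate holds was counted on some computed cases of the class; for further cases it may hold less often.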